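Bonds to make and break, read off `CC[S@@:2]([CH2:7][CH3:9])=[N:3]S(=O)(=O)C1CC1>>[CH2:9]=[CH2:7].CC[S:2][NH:3]S(=O)(=O)C1CC1`: H9-N3 forms, H9-C9 breaks, C7-S2 breaks. The step drawn here, read from left to right, is a syn elimination of a sulfilimine over five centres, the nitrogen taking the beta hydrogen, giving an alkene and a sulfenamide. Reactant first: S2 carries two ethyl groups and a double bond to N3. The reacting ethyl group is the labelled one: C7 is its methylene carbon, bonded to S2, and C9 is its methyl carbon, with three hydrogens, H9 among them. N3 has one further partner, the sulfur of a sulfonyl group, and that sulfur carries a cyclopropyl group, a three-membered carbon ring. The drawing has no formal charges on either side. H9 passes from C9 to N3. C7 and C9 leave as ethene, each with two hydrogens, and C9-C7 rises to a double bond. In the sulfenamide, S2 has two partners, one ethyl group and N3, where the reactant gave it three. N3 there has three partners: S2, the former H9 and the sulfonyl sulfur. The link between S2 and N3 is drawn double on the left and single on the right. Every structure stays as optimised in the gas phase; a solvent model changes the energy alone; the zero of every barrier is the reactant at its lowest located minimum; barriers are told in electronic energy, at B3LYP-D3(BJ)/def2-SVP. This step has a barrier of 23.0 kcal/mol in the gas phase and one of 26.5 kcal/mol in a conductor-like polarizable continuum model of acetonitrile: a change of +3.5 kcal/mol. In the class as counted, 75 steps, the shift of the barrier has +3.2 kcal/mol as its median and +1.2 kcal/mol to +4.6 kcal/mol as the span of eight in ten; this step, itself counted, lies within that span. With a further step of the class in view, the barrier in the conductor-like model of acetonitrile is estimated as the one in the gas phase plus 3.2 kcal/mol; the margin that goes with the estimate is 2.0 kcal/mol, the span's greatest distance from the median; such a margin leaves the continuum model's own error aside; more than half of the median shift is margin here (2.0 kcal/mol of 3.2 kcal/mol): the direction carries to a further step, the size much less so. Worked through for this step, 23.0 kcal/mol plus 3.2 kcal/mol equals 26.2 kcal/mol, and the calculation in the conductor-like model of acetonitrile has 26.5 kcal/mol, a distance of 0.3 kcal/mol, inside the margin; the barrier in the gas phase, left as it is, lies 3.5 kcal/mol from the value computed in the conductor-like model of acetonitrile. B3LYP-D3(BJ)/def2-SVP puts this step's gas-phase barrier too low: on the same geometries ωB97M-V/def2-TZVP gives 34.1 kcal/mol.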